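Two reactions stand side by side in this case, the trifluoromethyl member `CC/[CH:8]=[N+:7](/C)[O-:5].FC(F)(F)[CH:4]=[CH2:3]>>CC[C@H:8]1[N:7](C)[O:5][CH2:3][C@@H:4]1C(F)(F)F` and the methyl member `CC/[CH:8]=[N+:7](/C)[O-:5].C[CH:4]=[CH2:3]>>CC[C@@H:8]1[N:7](C)[O:5][CH2:3][C@H:4]1C`. Taken from left to right as drawn, each of the two reactions is a 1,3-dipolar cycloaddition of a nitrone to an alkene.

Both members start from the same nitrone, with a double bond C8-N7, a positive formal charge on N7 and a negative formal charge on O5. Beside it, on the left-hand side of each reaction, stands an alkene with a double bond C4-C3, in which C3 is a methylene end. The right-hand side of each reaction is one neutral molecule, a five-membered ring made up of C8, N7, O5, C3 and C4. That ring has two bonds that the left-hand side lacks: C8-C4 forms between the nitrone carbon and the substituted alkene carbon, and O5-C3 forms between the nitrone oxygen and the methylene end. C8-N7 drops to a single bond, C4-C3 drops to a single bond, and the formal charges on N7 and O5 are gone. The members differ in one group, the one on C4: a trifluoromethyl group in the trifluoromethyl member, a methyl group in the methyl member. On the left-hand side that group stands directly on C4, one end of the alkene double bond. On the right-hand side it stands on the same atom, now a ring carbon and one end of the new bond C8-C4.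

For both members the reaction energy is taken between the separate, relaxed molecules of the two sides, right-hand side less left-hand side; neither the kind of energy nor the medium changes: each number is an electronic reaction energy in the gas phase; at neither level is a structure relaxed again: reactants and products stand as optimised at B3LYP-D3(BJ)/def2-SVP; two reaction energies within 1.0 kcal/mol of each other are too close to call; otherwise the more negative one is named as the lower. At B3LYP-D3(BJ)/def2-SVP the trifluoromethyl member shows a reaction energy of -32.4 kcal/mol, the methyl member one of -27.2 kcal/mol: a difference of 5.2 kcal/mol, and the trifluoromethyl member lies lower. The trifluoromethyl member has a reaction energy of -23.8 kcal/mol at B3LYP-D3(BJ)/def2-TZVP, the methyl member one of -20.2 kcal/mol: a difference of 3.6 kcal/mol, and the trifluoromethyl member lies lower. Run the methyl member's reaction forwards and the trifluoromethyl member's backwards, on paper: the energy of that exchange is the methyl member's reaction energy less the trifluoromethyl member's. As the level changes, the trifluoromethyl member's reaction energy shifts by +8.6 kcal/mol, the methyl member's by +7.0 kcal/mol; that takes the difference from +5.2 kcal/mol to +3.6 kcal/mol: a change of 1.6 kcal/mol. The count for this class covers 542 pairs built from 654 reactions: this change of level shifts a reaction energy by 7.4 kcal/mol and the difference within a pair by 0.6 kcal/mol, median sizes; in eight pairs out of ten the difference changes by at most 1.2 kcal/mol; a lower member can be named at B3LYP-D3(BJ)/def2-SVP in 389 pairs: at B3LYP-D3(BJ)/def2-TZVP the same member is lower in 358, the other in none, and the call is too close in 31; the pairs counted for the class include this pair. Given a further pair from this class, take the difference at B3LYP-D3(BJ)/def2-TZVP to be its value at B3LYP-D3(BJ)/def2-SVP: within 1.2 kcal/mol of that value eight times out of ten; the lower member stays the lower in 358 of 389 pairs that can be ranked; single reaction energies are shifted at least twice as much, 7.4 kcal/mol against 0.6 kcal/mol in the median; the accuracy of either level is not what these counts test. For this pair the rule is off by 1.6 kcal/mol, a miss outside the 1.2 kcal/mol that covers eight pairs in ten; at B3LYP-D3(BJ)/def2-SVP as at B3LYP-D3(BJ)/def2-TZVP, the lower reaction energy belongs to the trifluoromethyl member.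

How often such an estimate holds was counted on some computed cases of the class; for further cases it may hold less often.

On the same geometries the more reliable ωB97M-V/def2-TZVP gives reaction energies of -34.9 kcal/mol for the trifluoromethyl member and -30.7 kcal/mol for the methyl member.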